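The forecaster could see two drawn structures and the list of bonds that change, and nothing else: no geometry, no energy, no charge. The starting material is `C[C@H](CN(C)C)OO`, the product `C[C@@H](COO)N(C)C`. With labels on the reacting atoms the step reads `C[N:9](C)[CH2:4][C@@H:2](C)[O:8]O>>C[N:9](C)[C@@H:2](C)[CH2:4][O:8]O`. C2 is the carbon that bears a methyl group and the hydroperoxy oxygen O8. C4 is the neighbouring methylene carbon, and it carries the dimethylamino nitrogen N9. In the product the two groups have swapped places. C2-O8 breaks and C4-N9 breaks, while C2-N9 forms and C4-O8 forms, and the four reacting atoms make a ring of four atoms at the transition state.

From this the forecaster reasoned that each shift is a substitution at carbon by an atom with a lone pair. It reasoned that both shifts have to happen in the same step inside a tight four-centre arrangement. Overlap was expected to be poor, on the mistaken premise that each incoming atom would have to approach from the side where the other group departs; it can come from the opposite side, as the drawn inversion at C2 shows. The forecaster judged nitrogen a good nucleophile and a reluctant leaving group, and it judged the hydroperoxy oxygen an acceptable leaving group and a weak nucleophile. With neither partner carrying a charge, the forecaster concluded that the climb should be costly. The forecaster thought the swap would have hardly any driving force in either direction, so the transition state should lie midway along the path. The two breaking bonds were expected to be stretched to like extents. The forecaster thought that the nitrogen bond would be stretched the further of the two, because nitrogen should already be reaching for C2.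

Now to the optimised saddle point, which has a single imaginary frequency of 517i cm-1. The place to start is the oxygen that leaves C2. The calculation starts from C2-O8 at 1.43 Å at the reactant end of the path, and the saddle point has C2-O8 at 2.42 Å at the transition state. On this length, the forecast of 2.05 Å for C2-O8 was 0.37 Å too short. The bond that O8 has to make to the methylene carbon stands as C4-O8 at 2.34 Å.

Next comes the nitrogen side. The amine bond begins as C4-N9 at 1.45 Å at the reactant end of the path, and the optimised structure shows C4-N9 at 1.56 Å at the transition state. The forecast of 2.10 Å for C4-N9 was 0.54 Å too long. The new bond of the nitrogen appears as C2-N9 at 1.68 Å.

How far has each bond come? A word on the measures: charges are IAO charges and bond orders are Wiberg bond orders in the IAO basis, at B3LYP-D3(BJ)/def2-SVP. For the oxygen, C2-O8 stands at 91% of its change in bond order at the transition state, and C4-O8 stands at 8% of its change in bond order. For the nitrogen, C2-N9 stands at 68% of its change in bond order, and C4-N9 stands at 23% of its change in bond order. The charge on the oxygen goes from -0.24 e on O8 at the reactant end of the path to -0.62 e on O8 at the transition state. That on the nitrogen goes from -0.24 e on N9 at the reactant end of the path to -0.08 e on N9 at the transition state. Over all four bonds, the four forming and breaking bonds have made 47% of their change in bond order on average. As to where the saddle point lies, the blind forecast that the transition state would be central holds: this is a central transition state.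

What remains is the height of the climb. The convention is this: unless something else is named, an energy here is an electronic energy at ωB97M-V/def2-TZVP on geometries from B3LYP-D3(BJ)/def2-SVP in the gas phase, and a barrier is counted from the minimum at the reactant end of the path. The swap ends with a reaction energy in electronic energy between the minima at the two ends of the path at ωB97M-V/def2-TZVP//B3LYP-D3(BJ)/def2-SVP in the gas phase that comes to 3.4 kcal/mol. For the step itself the calculation finds a barrier of 75.1 kcal/mol in electronic energy above the minimum at the reactant end of the path at ωB97M-V/def2-TZVP//B3LYP-D3(BJ)/def2-SVP in the gas phase. Against that figure, the blind forecast of 50.0 kcal/mol for the barrier in electronic energy above the minimum at the reactant end of the path at ωB97M-V/def2-TZVP//B3LYP-D3(BJ)/def2-SVP in the gas phase was 25.1 kcal/mol too low.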